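Let us put the step on the board: `O(C(/C=C(/CC)C)=O)[C@H]1[C@@H]2[C:9](C(=O)C[C@H]([C@@H](C)[C@@H]3C=CC([C@]31C)=O)[C@@H]2OC(=O)C[C@@](O)(CC)C)=[CH2:1].F[C:5](F)F>>[C@@H]12[C@@H]([C@@]3(C(C=C[C@H]3[C@@H]([C@@H](CC([C:9]1[CH2:1][C:5](F)(F)F)=O)[C@@H]2OC(=O)C[C@@](C)(O)CC)C)=O)C)OC(=O)/C=C(\C)CC`.

We begin with what the drawing gives us. C1 is a methylene carbon, with two hydrogens and a double bond to C9. C9 carries a ketone carbonyl group on one side and, on the other, a ring carbon bearing one hydrogen. Each of the two further carbon neighbours of that ring carbon bears an ester oxygen. The partner is small by comparison: C5 bears three fluorines and is the radical centre.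

What happens here is an attack of a carbon radical on the methylene end of an alkene that bears a carbonyl group.

Now we list what has to change. One new bond forms, C1-C5, and no bond breaks. C1-C9 becomes a single bond. In the product, the radical centre is C9, next to the ketone carbonyl group.

So we have questions for the board. How close do C1 and C5 come at the saddle point? How much has C1-C9 stretched there, compared with the double bond we drew? The computation returns C1-C5 measuring 2.52 Å at the transition state, and next to it C1-C9 at 1.34 Å at the saddle. For comparison, the drawn double bond has C1-C9 measuring 1.33 Å at the start of the path. Beyond the saddle point, we can write down C1-C5 at 1.52 Å at the path's product end and C1-C9 at 1.49 Å at the path's end.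

Next we turn to the energies, and we note that the zero is the two partners' complex, with gas-phase electronic energy. The neural network potential OrbMol v2 provided both energies and geometries. How high is the climb? This step has a 1.1 kcal/mol barrier. And where does the step finish? We write beside it a -46.1 kcal/mol reaction energy from the first minimum to the last. The barrier is counted from one arrangement and conformer of the partners, and a lower one is not ruled out. The potential was built to copy ωB97M-V/def2-TZVPD.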